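In `C[S@:6](=O)[O:7][CH2:1][C:9](c1cccc(C#N)c1)=[CH2:4]>>C[S@@:6](=O)([CH2:4][C:9](c1cccc(C#N)c1)=[CH2:1])=[O:7]`, O7 links S6, which also bears a methyl group and a second oxygen, to the methylene end C1; C1 is joined to C9, which carries an aryl ring with a meta cyano group, and C9 is double-bonded to the methylene end C4. As drawn, from left to right, this step is a [2,3] rearrangement of an allyl sulfinate to an allyl sulfone. The bond C4-S6 forms and C1-O7 breaks, while C9-C1 and S6-O7 rise to double bonds and C4-C9 drops to a single bond. At the transition state the reacting atoms S6, O7, C1, C9 and C4 form a ring of five atoms.

The forecaster reasoned that no ions would form on this path. The forecaster judged that the aryl ring on C9 would stay conjugated with the alkene throughout. It reasoned that the meta cyano group would be too remote to shift much charge at C1 or C4. The methyl group on S6 should be a plain spectator. The barrier should therefore lie close to that of an unsubstituted allyl sulfinate. The forecaster reasoned that the product would gain a second strong sulfur-oxygen double bond and a robust sulfur-carbon bond. It expected the alkene to remain conjugated on both sides, and it concluded that the step should run clearly downhill.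

The next question is how high the saddle point stands. In what follows, barriers are counted from the reactant at its lowest located minimum; unless something else is named they are given in electronic energy, in the gas phase, at ωB97M-V/def2-TZVP//B3LYP-D3(BJ)/def2-SVP. The calculation finds a 35.7 kcal/mol barrier in electronic energy above the reactant at its lowest located minimum at ωB97M-V/def2-TZVP//B3LYP-D3(BJ)/def2-SVP in the gas phase. The blind forecast of 30.0 kcal/mol for the barrier in electronic energy above the reactant at its lowest located minimum at ωB97M-V/def2-TZVP//B3LYP-D3(BJ)/def2-SVP in the gas phase was 5.7 kcal/mol too low.

The same saddle point can be quoted in other kinds of energy. With zero-point energy included, the figure is a 34.4 kcal/mol barrier in electronic energy with zero-point energy above the reactant at its lowest located minimum at ωB97M-V/def2-TZVP//B3LYP-D3(BJ)/def2-SVP in the gas phase. Enthalpy comes next, with a 34.2 kcal/mol barrier in enthalpy above the reactant at its lowest located minimum at ωB97M-V/def2-TZVP//B3LYP-D3(BJ)/def2-SVP in the gas phase. Harmonic free energy gives a 35.2 kcal/mol barrier in free energy (harmonic, 1 atm) above the reactant at its lowest located minimum at ωB97M-V/def2-TZVP//B3LYP-D3(BJ)/def2-SVP in the gas phase. For the molar standard state the figure is a 35.2 kcal/mol barrier in free energy (harmonic, 1 M) above the reactant at its lowest located minimum at ωB97M-V/def2-TZVP//B3LYP-D3(BJ)/def2-SVP in the gas phase.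

The treatment of low modes after Grimme gives each vibration an entropy between that of a harmonic oscillator and that of a free rotor, closer to the rotor the softer the vibration, while zero-point energy and enthalpy stay harmonic. This treatment gives a 34.8 kcal/mol barrier in free energy (low modes after Grimme, 1 atm) above the reactant at its lowest located minimum at ωB97M-V/def2-TZVP//B3LYP-D3(BJ)/def2-SVP in the gas phase. With the molar standard state it gives a 34.8 kcal/mol barrier in free energy (low modes after Grimme, 1 M) above the reactant at its lowest located minimum at ωB97M-V/def2-TZVP//B3LYP-D3(BJ)/def2-SVP in the gas phase.

The minimum at the reactant end of the path is a starting point of its own. Counted from there, the calculation has a 36.0 kcal/mol barrier in electronic energy above the minimum at the reactant end of the path at ωB97M-V/def2-TZVP//B3LYP-D3(BJ)/def2-SVP in the gas phase.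

What remains is where the step leads. The step carries a reaction energy of 3.2 kcal/mol in electronic energy between the minima at the two ends of the path at B3LYP-D3(BJ)/def2-SVP in the gas phase. The path also has a reaction energy of -11.2 kcal/mol in electronic energy between the minima at the two ends of the path at ωB97M-V/def2-TZVP//B3LYP-D3(BJ)/def2-SVP in the gas phase. The two sides show a reaction energy of -11.5 kcal/mol in electronic energy between the separate, relaxed molecules of the two sides at ωB97M-V/def2-TZVP//B3LYP-D3(BJ)/def2-SVP in the gas phase. The blind forecast of -20.0 kcal/mol for the reaction energy in electronic energy between the separate, relaxed molecules of the two sides at ωB97M-V/def2-TZVP//B3LYP-D3(BJ)/def2-SVP in the gas phase was 8.5 kcal/mol too low.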